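`CC(=O)[C:6]1=[C:2](C(C)(C)C)[O:4][C:7](=[O:3])[C:9]1=[O:8]`

In all four members a five-membered ring holds O4, C7, C9, C6 and C2. C2 carries a tert-butyl group and is bonded to the ring oxygen O4, C7 and C9 are adjacent carbonyl carbons, and the group that varies sits on C6, between C9 and C2. The acetyl member `CC(=O)[C:6]1=[C:2](C(C)(C)C)[O:4][C:7](=[O:3])[C:9]1=[O:8]` and the trifluoroacetyl member `CC(C)(C)[C:2]1=[C:6](C(=O)C(F)(F)F)[C:9](=[O:8])[C:7](=[O:3])[O:4]1` join a carbonyl carbon to C6, the fluoro member `CC(C)(C)[C:2]1=[C:6](F)[C:9](=[O:8])[C:7](=[O:3])[O:4]1` joins a fluorine directly, and the trifluoromethyl member `CC(C)(C)[C:2]1=[C:6](C(F)(F)F)[C:9](=[O:8])[C:7](=[O:3])[O:4]1` joins a carbon bearing three fluorines. In each member O4-C7 and C7-C9 break in the same step, and C7 leaves with O3 as carbon monoxide. O4-C2 rises to a double bond, C9-C6 rises to a double bond, C7-O3 rises to a triple bond, and C6-C2 drops to a single bond. The acetyl member's step is `CC(=O)[C:6]1=[C:2](C(C)(C)C)[O:4][C:7](=[O:3])[C:9]1=[O:8]>>CC(=O)[C:6]([C:2](C(C)(C)C)=[O:4])=[C:9]=[O:8].[C-:7]#[O+:3]`, and the varied group ends on the terminal carbon of a ketene.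

From these structures one would expect the barrier to depend on how well each group tolerates the ketene character developing at C6. The forecaster reasoned that carbonyl groups would be the best partners for a ketene terminus because they would accept electron density by conjugation. The trifluoroacetyl group should then lower the barrier most, with the acetyl group close behind. The forecaster judged that the trifluoromethyl group would give a middling barrier because it would withdraw through the bonds alone, with no conjugation. The forecaster argued that the fluoro member would have the highest barrier because a pi donor should be poorly placed on a carbon already rich in electrons.

Every energy from here on follows one convention: barriers are counted from the reactant at its lowest located minimum; unless something else is named they are given in electronic energy, in the gas phase, at ωB97M-V/def2-TZVP//B3LYP-D3(BJ)/def2-SVP. The blind forecast that the barriers would rise in the order the trifluoroacetyl member, the acetyl member, the trifluoromethyl member and the fluoro member holds as far as the calculation tells them apart: in rising order of the barrier in electronic energy above the reactant at its lowest located minimum at ωB97M-V/def2-TZVP//B3LYP-D3(BJ)/def2-SVP in the gas phase: the trifluoroacetyl member, 29.8 kcal/mol; the acetyl member, 31.7 kcal/mol, and the trifluoromethyl member, 32.3 kcal/mol, and the fluoro member, 32.5 kcal/mol, about the same. The calculation finds a range of 2.7 kcal/mol between the lowest and the highest value of the barrier in electronic energy above the reactant at its lowest located minimum at ωB97M-V/def2-TZVP//B3LYP-D3(BJ)/def2-SVP in the gas phase in the series.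

Next comes the energy of the whole fragmentation, from the ring to the ketene and carbon monoxide. In rising order of the reaction energy in electronic energy between the separate, relaxed molecules of the two sides at ωB97M-V/def2-TZVP//B3LYP-D3(BJ)/def2-SVP in the gas phase: the trifluoroacetyl member, 11.1 kcal/mol; the acetyl member, 12.4 kcal/mol, and the trifluoromethyl member, 13.0 kcal/mol, about the same; the fluoro member, 22.1 kcal/mol.

The remaining questions concern the bonds and atoms at the saddle point, and by bond order is meant the Wiberg bond order in the IAO basis, by charge the IAO charge, at B3LYP-D3(BJ)/def2-SVP. How far have the two breaking bonds come there? The transition state is late in all four members. The two breaking bonds have made 71% of their change in bond order on average at the transition state of the acetyl member, and the two breaking bonds have made 70% of their change in bond order on average at the transition state of the trifluoroacetyl member. The two breaking bonds have made 79% of their change in bond order on average at the transition state of the fluoro member, and the two breaking bonds have made 72% of their change in bond order on average at the transition state of the trifluoromethyl member. For two members the computed structures also separate the bonds: at the transition state of the acetyl member, O4-C7 is further along than C7-C9, and at the transition state of the trifluoroacetyl member, O4-C7 is further along than C7-C9.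

How evenly do the bonds change? The computed values are a synchronicity of 0.89 at the transition state of the acetyl member and a synchronicity of 0.88 at the transition state of the trifluoroacetyl member. The two remaining members show a synchronicity of 0.92 at the transition state of the fluoro member and a synchronicity of 0.90 at the transition state of the trifluoromethyl member.

The charges at the two ends of the O4-C7 bond complete the comparison. The calculation places O4 with a charge of -0.39 e at the transition state of the acetyl member beside C7 with a charge of 0.26 e. Then come O4 with a charge of -0.38 e at the transition state of the trifluoroacetyl member beside C7 with a charge of 0.27 e, O4 with a charge of -0.41 e at the transition state of the fluoro member beside C7 with a charge of 0.23 e. The series closes its list of charges with O4 with a charge of -0.39 e at the transition state of the trifluoromethyl member beside C7 with a charge of 0.25 e.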